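In `CC[c:3]1o[cH:2][cH:9][cH:1]1` an ethyl group sits on C3, one end of the five-membered ring, and the ring oxygen links C3 to C2, which carries hydrogen. Next to these two carbons stand C1 and C9, each with its own hydrogen. In `FC(F)[CH:6]=[O:8]` the difluoromethyl group and a hydrogen sit on C6, the carbon of the C6-O8 double bond. The step as drawn is `CC[c:3]1o[cH:2][cH:9][cH:1]1.FC(F)[CH:6]=[O:8]>>CC[C@:3]12O[C@H:2]([CH:9]=[CH:1]1)[O:8][C@@H:6]2C(F)F`.

As drawn, from left to right, this step is a hetero-Diels-Alder reaction of a diene with a heterodienophile.

Which bonds have to change? Two bonds form: C3-C6 joins the carbon with the ethyl group to the carbon with the difluoromethyl group, and C2-O8 joins the other end of the ring to the oxygen. C6-O8 drops to a single bond. C3-C1 and C9-C2 drop to single bonds, and C1-C9 rises to a double bond. The ring oxygen now bridges C3 and C2.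

The saddle point and the minima on both sides were optimised at B3LYP-D3(BJ)/def2-SVP, and every other level here is a single point on those geometries. At the saddle point the reacting atoms form a ring of six atoms, and the shape is endo, with the difluoromethyl group as reference.

How high is the barrier for this saddle point, and what does each single point make of it? The level is B3LYP-D3(BJ)/def2-SVP in the gas phase, the energies are given in electronic energy and a barrier is counted from the separated molecules, unless something else is named. The climb from the two molecules comes out as a 14.0 kcal/mol barrier above the separated molecules, in electronic energy at B3LYP-D3(BJ)/def2-SVP in the gas phase. A single point with a second basis set brings an 18.8 kcal/mol barrier above the separated molecules, in electronic energy at B3LYP-D3(BJ)/def2-TZVP//B3LYP-D3(BJ)/def2-SVP in the gas phase. Another single point, with a second functional, brings a 10.3 kcal/mol barrier above the separated molecules, in electronic energy at PBE0-D3(BJ)/def2-SVP//B3LYP-D3(BJ)/def2-SVP in the gas phase.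

How do the two sides of the reaction stand against each other? For the optimised minima the calculation has a reaction energy that comes to -2.3 kcal/mol between the separate, relaxed molecules of the two sides, in electronic energy at B3LYP-D3(BJ)/def2-SVP in the gas phase. With the second basis set comes a reaction energy that comes to 3.7 kcal/mol between the separate, relaxed molecules of the two sides, in electronic energy at B3LYP-D3(BJ)/def2-TZVP//B3LYP-D3(BJ)/def2-SVP in the gas phase. With the second functional comes a reaction energy that comes to -10.0 kcal/mol between the separate, relaxed molecules of the two sides, in electronic energy at PBE0-D3(BJ)/def2-SVP//B3LYP-D3(BJ)/def2-SVP in the gas phase.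

How far does each barrier lie from the one at the level of the optimisation? For the second basis set, from B3LYP-D3(BJ)/def2-SVP to B3LYP-D3(BJ)/def2-TZVP//B3LYP-D3(BJ)/def2-SVP the barrier, counted from the separated molecules, rises by 4.8 kcal/mol; both barriers are in electronic energy in the gas phase. For the second functional, from B3LYP-D3(BJ)/def2-SVP to PBE0-D3(BJ)/def2-SVP//B3LYP-D3(BJ)/def2-SVP the barrier, counted from the separated molecules, falls by 3.7 kcal/mol; both barriers are in electronic energy in the gas phase. Outside that comparison, ωB97M-V/def2-TZVP, which benchmarks usually find more accurate, gives this step a barrier of 16.4 kcal/mol and a reaction energy of -5.6 kcal/mol on the same geometries. In electronic energy the step is therefore downhill, not uphill.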